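In `c1ccc([C:9]([CH:2]=[C:8]=[O:7])=[O:10])cc1.C[C:4](CF)=[O:1]>>C[C@@:4]1(CF)[O:10][C:9](c2ccccc2)=[CH:2][C:8](=[O:7])[O:1]1`, two new bonds have to be made, O10-C4 and C8-O1, and nothing as drawn breaks outright. The remaining work lies in bond order: O10-C9 drops to a single bond, C2-C8 drops to a single bond, C4-O1 drops to a single bond, and C9-C2 rises to a double bond. O7-C8 is drawn double on both sides of the arrow.

Take the structures one at a time. `[O:7]=[C:8]=[CH:2][C:9](=[O:10])c1ccccc1` carries a phenyl group on C9, and C9 also holds the carbonyl oxygen O10. C2 bears the one hydrogen of the chain and links C9 to C8, and C8 stands between two double bonds, one to C2 and one to O7. That gives a run of four atoms, O10, C9, C2 and C8, with an oxygen at one end and a carbon at the other. The second molecule, `C[C:4](=[O:1])CF`, offers two atoms, the carbonyl pair C4 and O1, and C4 carries a methyl group and a fluoromethyl group. Four atoms and two atoms close a ring of six, so the ends pair off: O10 goes to C4, and O1 goes to C8.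

In `C[C@:4]1(CF)[O:1][C:8](=[O:7])[CH:2]=[C:9](c2ccccc2)[O:10]1`, the ring runs C4, O10, C9, C2, C8, O1. C4 now carries two ring oxygens besides its methyl and fluoromethyl groups, and it is a stereocentre, drawn with one configuration. C8 has three neighbours, C2, O7 and O1, and is the carbonyl carbon of an ester group. C9 keeps its phenyl group and is joined to O10 by a single bond and to C2 by a double bond.

How high is the saddle point that connects these structures? No structure was relaxed in a solvent: each number there rests on single points at the gas-phase geometries and is set against the gas phase; energies are electronic, at B3LYP-D3(BJ)/def2-SVP, the barrier counted from the complex of the two partners; 0.5 kcal/mol or less counts as about the same. The calculation finds a barrier of 6.4 kcal/mol in the gas phase for this step. Acetonitrile raises the barrier by 1.1 kcal/mol in the conductor-like model and raises it by 0.4 kcal/mol in SMD: the second counts as about the same as in the gas phase. Toluene raises the barrier by 0.6 kcal/mol in the conductor-like model and raises it by 0.1 kcal/mol in SMD: the second counts as about the same as in the gas phase. Acetonitrile and toluene leave the barrier about where the other does, 0.5 kcal/mol apart, both in the conductor-like model. The phenyl group on C9 and the fluoromethyl group on C4 stand outside the six atoms of the product ring. The charges are IAO charges. The labelled atoms are O1 and C4 of the carbonyl group of the second molecule and O7, C8, C2, C9 and O10 of the chain of the first; O10-C4 and C8-O1 form at them, O10-C9, C2-C8 and C4-O1 drop to single bonds, and C9-C2 rises to a double bond. Signs aside, the labelled atoms bear about as much charge at the transition state as at the reactant end of the path. In every 100 steps computed alike whose labelled atoms bear about as much charge, signs aside, at the transition state, acetonitrile in the conductor-like model lowers the barrier in 46, raises it in 18 and leaves it about the same in 36: this step belongs to the 18 with the higher barrier; in SMD acetonitrile leaves this step's barrier about the same.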